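How high is the barrier of this step, and how far does that number differ from one level of theory to the next?

Start with the bonds that the reaction as drawn asks for: `F/[CH:4]=[CH:5]/[CH:6]=[CH2:7].Fc1cc(F)cc([CH:1]=[O:8])c1>>Fc1cc(F)cc([C@@H:1]2[C@@H:4](F)[CH:5]=[CH:6][CH2:7][O:8]2)c1`. C4-C1 forms and C7-O8 forms. Read along the chain of the product and you meet C1, C4, C5, C6, C7 and O8, and O8 is joined back to C1, so a six-membered ring closes. Three drawn double bonds give way: C1-O8 drops to a single bond, C4-C5 drops to a single bond, and C6-C7 drops to a single bond. C5-C6 rises to a double bond, which is the one double bond left in the new ring. The fluorine stays on C4, and the aromatic ring with its two fluorines stays on C1.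

As drawn, from left to right, this step is a hetero-Diels-Alder reaction of a diene with a heterodienophile.

Now to the calculation. The saddle point and the minima on both sides were optimised at B3LYP-D3(BJ)/def2-SVP in the gas phase. At the saddle point the reacting atoms form a ring of six atoms, and the shape is exo. Every other level here is a single point: the atoms stay where that optimisation left them, and only the energy is taken anew. So two questions are open. How high is the barrier at the geometry's own level? And how far from that number do the other levels stand?

Unless something else is named, an energy here is an electronic energy at B3LYP-D3(BJ)/def2-SVP in the gas phase and a barrier is counted from the separated molecules. The calculation assigns the step a barrier that comes to 20.6 kcal/mol in electronic energy above the separated molecules at B3LYP-D3(BJ)/def2-SVP in the gas phase. For the two sides of the reaction it finds a reaction energy of -23.5 kcal/mol in electronic energy between the separate, relaxed molecules of the two sides at B3LYP-D3(BJ)/def2-SVP in the gas phase.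

Take B3LYP/6-31G(d) next, since its name shares the functional's letters with the geometry's own level. Its single points yield a barrier that comes to 28.3 kcal/mol in electronic energy above the separated molecules at B3LYP/6-31G(d)//B3LYP-D3(BJ)/def2-SVP in the gas phase. The two sides are then separated by a reaction energy of -17.0 kcal/mol in electronic energy between the separate, relaxed molecules of the two sides at B3LYP/6-31G(d)//B3LYP-D3(BJ)/def2-SVP in the gas phase. Now the shift: going from B3LYP-D3(BJ)/def2-SVP to B3LYP/6-31G(d)//B3LYP-D3(BJ)/def2-SVP, in electronic energy in the gas phase, raises the barrier, counted from the separated molecules, by 7.7 kcal/mol.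

The remaining level is PBE0-D3(BJ)/def2-TZVP, with another functional and another basis set. Here the step has a barrier that comes to 21.9 kcal/mol in electronic energy above the separated molecules at PBE0-D3(BJ)/def2-TZVP//B3LYP-D3(BJ)/def2-SVP in the gas phase. Between the two sides stands a reaction energy of -26.6 kcal/mol in electronic energy between the separate, relaxed molecules of the two sides at PBE0-D3(BJ)/def2-TZVP//B3LYP-D3(BJ)/def2-SVP in the gas phase. Against the geometry's own level, going from B3LYP-D3(BJ)/def2-SVP to PBE0-D3(BJ)/def2-TZVP//B3LYP-D3(BJ)/def2-SVP, in electronic energy in the gas phase, raises the barrier, counted from the separated molecules, by 1.3 kcal/mol.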